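Which bonds change in `[BH3-:7][NH3+:3].CC[N:9]=[C:2](C)C>>[BH2:7][NH2:3].CC[NH:9][CH:2](C)C`, and what can I say about the barrier of this step?

Two bonds have to be made, H3-N9 and H7-C2, and two have to be broken, H3-N3 and B7-H7. As drawn, from left to right, this step is a transfer of two hydrogens from an amine borane to an imine.

Take the two molecules in turn, as drawn. The one on the left, `[BH3-:7][NH3+:3]`, is the amine borane. B7 and N3 are joined to each other, and each bears three hydrogens. H7 is one of the three on B7, and H3 is one of the three on N3. The drawing gives B7 a formal negative charge and N3 a formal positive charge, and the molecule as a whole is neutral.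

The other molecule, `CC[N:9]=[C:2](C)C`, is the imine. Its double bond runs between C2 and N9. C2 bears two methyl groups, and N9 bears an ethyl group and no hydrogen. Neither atom carries a formal charge, and neither molecule contains a ring.

Now the changes. H3 sits on nitrogen: H3-N3 breaks and H3-N9 forms, so this hydrogen passes from one nitrogen to the other. H7 sits on boron: B7-H7 breaks and H7-C2 forms, so this hydrogen passes from boron to carbon. C2-N9 drops to a single bond.

On the right stands the amine `CC[NH:9][CH:2](C)C`, in which C2 now bears the former H7 and N9 now bears the former H3. The other product, `[BH2:7][NH2:3]`, keeps two hydrogens on each of B7 and N3, and its drawing shows no formal charges.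

Counted from the separated molecules: electronic energies, gas phase, geometries from B3LYP-D3(BJ)/def2-SVP throughout. +1.4 kcal/mol: by so much this step's barrier moves from M06-2X/def2-TZVP, 9.6 kcal/mol, to ωB97M-V/def2-TZVP, 11.0 kcal/mol. The 51 steps of its class computed alike show +1.5 kcal/mol in the median for that change, eight of ten between +0.8 kcal/mol and +2.1 kcal/mol: this step lies inside that span. For a next step of this class computed alike: add the class's median to the barrier at M06-2X/def2-TZVP and allow for 0.7 kcal/mol: in eight of ten or more of these steps the sum lay that near the barrier at ωB97M-V/def2-TZVP. On this step itself 9.6 kcal/mol with the median added gives 11.1 kcal/mol, 0.1 kcal/mol from the 11.0 kcal/mol at ωB97M-V/def2-TZVP: within that allowance; without the median added the miss is 1.4 kcal/mol; this step is one of the 51 steps counted.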